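`C[C:1]#[N+:3][N-:5]/[CH:8]=[N:6]/c1cc(F)cc(F)c1`

A methyl group sits on C1, a phenyl ring with fluorine at both meta positions sits on N6, and C8 carries one hydrogen in the reaction `C[C:1]#[N+:3][N-:5]/[CH:8]=[N:6]/c1cc(F)cc(F)c1>>C[c:1]1[n:3][n:5][cH:8][n:6]1-c1cc(F)cc(F)c1`. The step drawn here, read from left to right, is a ring closure of an N-imidoyl nitrile imine to a 4H-1,2,4-triazole. The reactant is an open-chain molecule. C1 is joined to N3 by a triple bond, N3 carries a formal positive charge and N5 a formal negative charge, N5 is singly bonded to C8, and C8 is doubly bonded to N6. C1 and N6 share no bond in the reactant. The product is a molecule without formal charges, and it contains one five-membered ring. Counted from the carbon that bears the methyl group, its ring atoms are C1, N3, N5, C8 and N6. The one new bond is C1-N6, which closes the ring. No bond between two atoms is gone on the product side. In the drawn product, C1-N3 is a double bond where the reactant has a triple bond, N5-C8 rises to a double bond, and C8-N6 drops to a single bond. N6 in the product is bonded to C1, to C8 and to the fluorinated phenyl ring. One set of geometries, optimised at B3LYP-D3(BJ)/def2-SVP, serves both levels; reaction energies are differences between the reactant and the product, each at its lowest located minimum; all energies are electronic energies in the gas phase. For this step the calculation gives a reaction energy of -43.5 kcal/mol at B3LYP/def2-SVP and of -46.6 kcal/mol at B3LYP-D3(BJ)/def2-SVP, a shift of -3.1 kcal/mol. In this class, with 65 steps counted, the median shift is -2.8 kcal/mol, with eight of ten between -3.2 kcal/mol and -1.8 kcal/mol; among those counted, this step lies inside that span. On a further step of the class, its reaction energy at B3LYP/def2-SVP less 2.8 kcal/mol stands for the one at B3LYP-D3(BJ)/def2-SVP, with a margin of 1.0 kcal/mol (how far that span reaches from its median); such a margin covers the move from one level to the other and says nothing of the error left at the second. On this step: -43.5 kcal/mol less 2.8 kcal/mol gives -46.3 kcal/mol, against -46.6 kcal/mol at B3LYP-D3(BJ)/def2-SVP; the difference, 0.3 kcal/mol, is inside the margin; the rule aside, 3.1 kcal/mol separates the value at B3LYP/def2-SVP from the value at B3LYP-D3(BJ)/def2-SVP. With the geometries unchanged, a better level, ωB97M-V/def2-TZVP, gives this step a reaction energy of -54.1 kcal/mol.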